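As drawn, the diazo compound `CC[C:3](C)=[N+:8]=[N-:1]` carries an ethyl and a methyl group on C3, which is joined through N8 to the terminal nitrogen N1. The alkyne `C[C:5]#[C:7]C(F)(F)F` bears a methyl group on C5 and a trifluoromethyl group on C7. In the step C3-C5 forms and N1-C7 forms, giving `CC[C@@]1(C)N=NC(C(F)(F)F)=C1C`; the reacting atoms make a ring of five atoms at the transition state.

The forecaster reasoned that the two alkyl groups on C3 make this carbon the nucleophilic end of the dipole. It reasoned that the trifluoromethyl group activates the alkyne and leaves C7 as its poorer carbon (probably a mistake, as the usual polarity makes the far carbon C5 the poorer one), so that on this premise joining C3 to C5 would go against the simplest charge argument. The linear alkyne was expected to need bending, and the barrier should then be neither very small nor large. For the reaction energy the forecaster argued that two sigma bonds replace two pi bonds, and it expected much energy to be released, somewhat reduced by the cost of the ring.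

A convention is needed at this point: what follows is electronic energy at ωB97M-V/def2-TZVP on geometries from B3LYP-D3(BJ)/def2-SVP in the gas phase wherever nothing else is named, with each barrier counted from the complex of the two partners. For this saddle point the calculation finds a barrier in electronic energy above the complex of the two partners at ωB97M-V/def2-TZVP//B3LYP-D3(BJ)/def2-SVP in the gas phase that comes to 12.9 kcal/mol. On the height of the climb, the blind forecast of 12.0 kcal/mol for the barrier in electronic energy above the complex of the two partners at ωB97M-V/def2-TZVP//B3LYP-D3(BJ)/def2-SVP in the gas phase was 0.9 kcal/mol too low, which counts as a hit. The path ends with a reaction energy of -59.2 kcal/mol in electronic energy between the minima at the two ends of the path at ωB97M-V/def2-TZVP//B3LYP-D3(BJ)/def2-SVP in the gas phase. The blind forecast of -50.0 kcal/mol for the reaction energy in electronic energy between the minima at the two ends of the path at ωB97M-V/def2-TZVP//B3LYP-D3(BJ)/def2-SVP in the gas phase was 9.2 kcal/mol too high.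

The same saddle point can be quoted in other kinds of energy. As a start, going from electronic energy to electronic energy with zero-point energy at B3LYP-D3(BJ)/def2-SVP in the gas phase moves the barrier, counted from the complex of the two partners, by 0.3 kcal/mol, which counts as about the same. The enthalpy of activation is the difference between saddle point and starting minimum once zero-point and thermal contributions have been added to the electronic energy. For it, going from electronic energy to enthalpy at B3LYP-D3(BJ)/def2-SVP in the gas phase moves the barrier, counted from the complex of the two partners, by 0.8 kcal/mol, which counts as about the same. Next, going from electronic energy to free energy (harmonic, 1 atm) at B3LYP-D3(BJ)/def2-SVP in the gas phase raises the barrier, counted from the complex of the two partners, by 2.7 kcal/mol. With the other treatment of the low modes the result is a barrier in free energy (low modes after Grimme, 1 atm) above the complex of the two partners at ωB97M-V/def2-TZVP//B3LYP-D3(BJ)/def2-SVP in the gas phase that comes to 14.7 kcal/mol. At the other standard state the optimised structures yield a barrier in free energy (low modes after Grimme, 1 M) above the complex of the two partners at ωB97M-V/def2-TZVP//B3LYP-D3(BJ)/def2-SVP in the gas phase that comes to 14.7 kcal/mol.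

There remains the level of theory: with the saddle point and the minima on both sides kept as optimised at B3LYP-D3(BJ)/def2-SVP, the barrier in electronic energy above the complex of the two partners in the gas phase comes to 12.6 kcal/mol at B3LYP-D3(BJ)/def2-SVP, 12.4 kcal/mol at B3LYP-D3(BJ)/def2-TZVP, 11.5 kcal/mol at PBE0-D3(BJ)/def2-SVP and 12.9 kcal/mol at ωB97M-V/def2-TZVP. Against the geometry's own level, in electronic energy in the gas phase, the change from B3LYP-D3(BJ)/def2-SVP to B3LYP-D3(BJ)/def2-TZVP//B3LYP-D3(BJ)/def2-SVP moves the barrier, counted from the complex of the two partners, by 0.2 kcal/mol, which counts as about the same. Finally, in electronic energy in the gas phase, the change from B3LYP-D3(BJ)/def2-SVP to PBE0-D3(BJ)/def2-SVP//B3LYP-D3(BJ)/def2-SVP lowers the barrier, counted from the complex of the two partners, by 1.1 kcal/mol.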